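Begin with what the forecaster had in front of it: the structures, the bonds that change, the level and the medium, and not one number of the calculation. You start from the same view, so take a moment with the drawing. The reaction is `C/[CH:9]=[CH:5]\N.C[C:7](O)=[C:6](C)C>>C[C@:7]1(O)[C:6](C)(C)[C@@H:5](N)[C@H:9]1C`. What can you read off it? Partner A is `C[C:6](C)=[C:7](C)O`, which bears C6 and C7, and partner B is `C/[CH:9]=[CH:5]\N`, which bears C5 and C9. C7 carries a methyl group and the hydroxyl group, and C6 carries two methyl groups. C5 carries the amino group, and C9 carries a methyl group. Two new bonds must form, C7-C9 and C6-C5, and they close a ring of four carbons. C7-C6 and C5-C9 each drop to a single bond.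

What would somebody reason from this alone? The forecaster reasoned that a thermal cycloaddition of this kind could not pass through a symmetric transition state. It expected one bond to run ahead of the other, with charge separation building up. The forecaster judged that both partners were donors, with no acceptor to receive the electrons. That mismatch should push the barrier above what a normal polar cycloaddition would show.

And which bond should lead? The forecaster reasoned that forming C7-C9 first would leave the positive charge at C5, held by the amino group. It thought the other order would put the cation beside the hydroxyl group on C7, which it judged the weaker stabilization. The anion would then sit at C9. C7-C9 should therefore be the more advanced bond, and C6-C5 should lag behind it. The forecaster concluded that the transition state would sit roughly midway between reactants and product, central in overall character.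

Keep those ideas in mind, and now open the calculation. The path has a single stage, and its saddle point has a single imaginary frequency of 1191i cm-1. What moves in that mode? Of the stretching of the two forming bonds in the imaginary mode, C7-C9 makes up 55%, and of the stretching of the two forming bonds in the imaginary mode, C6-C5 makes up 45%.

Now for the distances. Take C7-C9: the optimised structure has C7-C9 at 2.15 Å at the transition state. The forecast of 2.15 Å for C7-C9 was exactly right, which counts as a hit. Turn to C6-C5, where the calculation has C6-C5 at 2.26 Å. The forecast of 2.55 Å for C6-C5 was 0.29 Å too long. For scale, compare C7-C9 at 1.57 Å at the product end of the path and C6-C5 at 1.57 Å.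

How far have the bonds come, then? You need one convention here: the bond orders are of Wiberg's kind, in the IAO basis and the charges are IAO charges, at B3LYP-D3(BJ)/def2-SVP. The two forming bonds carry a bond order of 0.35 for C7-C9 at the transition state and a bond order of 0.26 for C6-C5. The two bonds drawn as double show a bond order of 1.15 for C7-C6 and a bond order of 1.15 for C5-C9. Put as progress, C7-C9 has made 37% of its change in bond order, and C6-C5 has made 28% of its change in bond order. The two forming bonds have made 32% of their change in bond order on average, and the calculation adds a synchronicity of 0.86 at the transition state. So where on the path does the saddle point stand? The blind forecast that the transition state would be central does not hold: this is an early transition state.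

Now the energies. Energies are given in electronic energy at M06-2X/def2-TZVP//B3LYP-D3(BJ)/def2-SVP in the gas phase, unless something else is named, and a barrier is counted from the separated molecules. What does it cost to bend each partner into shape? The calculation gives 19.5 kcal/mol of electronic energy to distort partner A into its transition-state shape at B3LYP-D3(BJ)/def2-SVP in the gas phase. Next comes 15.7 kcal/mol of electronic energy to distort partner B into its transition-state shape at B3LYP-D3(BJ)/def2-SVP in the gas phase. Beside those two stands an electronic interaction energy of 22.9 kcal/mol between the two distorted partners at the transition state at B3LYP-D3(BJ)/def2-SVP in the gas phase.

Where do the frontier orbitals lie? For the first molecule you find the HOMO of partner A at -5.6 eV at B3LYP-D3(BJ)/def2-SVP and the LUMO of partner A at 1.1 eV at B3LYP-D3(BJ)/def2-SVP. For the second you find the HOMO of partner B at -5.3 eV at B3LYP-D3(BJ)/def2-SVP and the LUMO of partner B at 1.3 eV at B3LYP-D3(BJ)/def2-SVP. Pair them across the two molecules: the gap from the HOMO of partner B to the LUMO of partner A at B3LYP-D3(BJ)/def2-SVP, 6.4 eV, is smaller than the gap from the HOMO of partner A to the LUMO of partner B at B3LYP-D3(BJ)/def2-SVP, 6.8 eV.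

How high is the barrier itself? Your first figure is a barrier in electronic energy above the separated molecules at B3LYP-D3(BJ)/def2-SVP in the gas phase that comes to 58.2 kcal/mol. Beside it stands a barrier in electronic energy above the separated molecules at M06-2X/def2-TZVP//B3LYP-D3(BJ)/def2-SVP in the gas phase that comes to 65.7 kcal/mol. The blind forecast of 39.0 kcal/mol for the barrier in electronic energy above the separated molecules at M06-2X/def2-TZVP//B3LYP-D3(BJ)/def2-SVP in the gas phase was 26.7 kcal/mol too low.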